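I start with the drawing. In `O=[C:1]=[CH:8]Cl`, C8 carries a chlorine and a hydrogen and is double-bonded to C1. C1 also has a doubly bonded oxygen of its own. In `CC(C)(C)[CH:4]=[O:5]`, C4 carries a hydrogen and a tert-butyl group and is double-bonded to O5.

Now I connect the ends. C8-C4 forms. C1-O5 forms. C8-C1 drops to a single bond. C4-O5 drops to a single bond. The product `CC(C)(C)[C@H]1OC(=O)[C@H]1Cl` is a four-membered ring with one oxygen in it, and the chlorine stays on its carbon.

That settles the step, so I turn to the geometry. The saddle point and the minima on both sides were optimised at B3LYP-D3(BJ)/def2-SVP, in the gas phase. Every other level here is a single point on those geometries.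

My questions are plain. How high is the barrier at the geometry's own level? How far does that number differ from level to level? What happens to the reaction energy across the same levels?

I fix the convention before I touch an energy. Barriers are counted from the separated molecules; unless something else is named they are given in electronic energy, in the gas phase, at B3LYP-D3(BJ)/def2-SVP.

I take the shifts before the barriers, one single point at a time. In the calculation, set against B3LYP-D3(BJ)/def2-SVP, ωB97M-V/def2-TZVP//B3LYP-D3(BJ)/def2-SVP raises the barrier, counted from the separated molecules, by 3.7 kcal/mol, both in electronic energy in the gas phase. Now I move to the other single point. Here the computed result is this: set against B3LYP-D3(BJ)/def2-SVP, ωB97X-D/def2-SVP//B3LYP-D3(BJ)/def2-SVP raises the barrier, counted from the separated molecules, by 4.0 kcal/mol, both in electronic energy in the gas phase.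

With both shifts in hand, I want the barriers themselves, in the same order of levels. By the calculation, the barrier in electronic energy above the separated molecules in the gas phase, always with the saddle point and the minima on both sides as optimised at B3LYP-D3(BJ)/def2-SVP, comes to 14.2 kcal/mol at B3LYP-D3(BJ)/def2-SVP, 17.9 kcal/mol at ωB97M-V/def2-TZVP and 18.2 kcal/mol at ωB97X-D/def2-SVP.

The whole step remains, from the two reactants to the product. I begin at the geometry's own level, where the calculation yields a reaction energy in electronic energy between the separate, relaxed molecules of the two sides at B3LYP-D3(BJ)/def2-SVP in the gas phase that comes to -36.6 kcal/mol. The first single point carries a reaction energy in electronic energy between the separate, relaxed molecules of the two sides at ωB97M-V/def2-TZVP//B3LYP-D3(BJ)/def2-SVP in the gas phase that comes to -36.2 kcal/mol. The second single point carries a reaction energy in electronic energy between the separate, relaxed molecules of the two sides at ωB97X-D/def2-SVP//B3LYP-D3(BJ)/def2-SVP in the gas phase that comes to -41.1 kcal/mol.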